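`C[C@@H]1[C@@H](C=O)[C@H:7]2[CH:1]=[CH:6][C@@H:4]1[N:5]=[N:9]2`

Look at C4-N5 and N9-C7 in the step as drawn: `C[C@@H]1[C@@H](C=O)[C@H:7]2[CH:1]=[CH:6][C@@H:4]1[N:5]=[N:9]2>>C[C@@H]1[C@@H](C=O)[CH:7]=[CH:1][CH:6]=[CH:4]1.[N:5]#[N:9]`. Those are the two bonds that have to break, and no bond has to form between atoms that started apart.

On the left stands a bicyclic compound. N5 and N9 are doubly bonded to each other and make a two-atom bridge between C4 and C7. C4 and C7 are also linked through C1 and C6, which share the ring double bond. The other link runs through two neighbouring ring carbons: C4 is attached to the one with the methyl group, C7 to the one with the aldehyde group. Neither of those substituted carbons loses a bond in the drawing.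

With C4-N5 and N9-C7 broken, the bonding on the carbon side has to be redrawn. C1-C6 drops to a single bond, C7-C1 rises to a double bond, and C4-C6 rises to a double bond. N5-N9 leaves as the triple bond of `N#N`. What remains is a six-membered carbon ring with two double bonds, `C[C@H]1C=CC=C[C@@H]1C=O`, its methyl and aldehyde groups still in place.

The step drawn here, read from left to right, is a retro-Diels-Alder loss of dinitrogen from the bicyclic adduct of an azine and an alkene.

How high is the pass from that bicyclic compound to the two products? And when I quote that height, what exactly am I quoting: does the figure stay put when the same structures are scored at another level of theory?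

To fix the terms, the level is ωB97M-V/def2-TZVP//B3LYP-D3(BJ)/def2-SVP in the gas phase and the energies are given in electronic energy, unless something else is named; a barrier is counted from the reactant at its lowest located minimum. For this saddle point the calculation finds a barrier of 9.9 kcal/mol at ωB97M-V/def2-TZVP//B3LYP-D3(BJ)/def2-SVP in the gas phase, in electronic energy, above the reactant at its lowest located minimum.

That is one figure for one saddle point, and a chemist quoting it wants to see the others beside it. Keeping the structures of the saddle point and of the minima on both sides as B3LYP-D3(BJ)/def2-SVP gave them, the barrier in electronic energy above the reactant at its lowest located minimum in the gas phase is 6.4 kcal/mol at B3LYP-D3(BJ)/def2-SVP, 5.7 kcal/mol at B3LYP/6-31G(d), 6.0 kcal/mol at B3LYP-D3(BJ)/6-31G(d), 8.8 kcal/mol at M06-2X/def2-TZVP and 9.9 kcal/mol at ωB97M-V/def2-TZVP.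

Each of these can be read against the level that produced the geometries. Starting there, going from B3LYP-D3(BJ)/def2-SVP to B3LYP/6-31G(d)//B3LYP-D3(BJ)/def2-SVP, in electronic energy in the gas phase, moves the barrier, counted from the reactant at its lowest located minimum, by 0.7 kcal/mol, which counts as about the same. Next, going from B3LYP-D3(BJ)/def2-SVP to B3LYP-D3(BJ)/6-31G(d)//B3LYP-D3(BJ)/def2-SVP, in electronic energy in the gas phase, moves the barrier, counted from the reactant at its lowest located minimum, by 0.4 kcal/mol, which counts as about the same. Finally, going from B3LYP-D3(BJ)/def2-SVP to M06-2X/def2-TZVP//B3LYP-D3(BJ)/def2-SVP, in electronic energy in the gas phase, raises the barrier, counted from the reactant at its lowest located minimum, by 2.4 kcal/mol.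

That leaves the question of where the step leads. The step carries a reaction energy of -36.7 kcal/mol at B3LYP-D3(BJ)/def2-SVP in the gas phase, in electronic energy, between the minima at the two ends of the path. It also carries a reaction energy of -38.9 kcal/mol at ωB97M-V/def2-TZVP//B3LYP-D3(BJ)/def2-SVP in the gas phase, in electronic energy, between the minima at the two ends of the path.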